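`C[C@@:3]1(c2cccc(C#N)c2)[CH2:8][C:9](=O)[O:2]1`

On C3 of the reactant `C[C@@:3]1(c2cccc(C#N)c2)[CH2:8][C:9](=O)[O:2]1` sit a methyl group and a phenyl ring with a cyano group at its meta position. C3 is also bonded to the ring oxygen O2 and to the methylene carbon C8, which makes four different substituents, and the drawing fixes its configuration. C8 bears two hydrogens and no other substituent, and it links C3 to the carbonyl carbon C9. C9 carries the carbonyl oxygen and is bonded to O2. The atoms C3, C8, C9 and O2 thus make up a four-membered ring, and the one oxygen in that ring joins the carbon with the two carbon substituents to the carbonyl carbon. The reaction as drawn is `C[C@@:3]1(c2cccc(C#N)c2)[CH2:8][C:9](=O)[O:2]1>>C[C:3](c1cccc(C#N)c1)=[O:2].O=[C:9]=[CH2:8]`. As drawn, from left to right, this step is a [2+2] cycloreversion of a beta-lactone to a ketene and a carbonyl compound.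

Two bonds of the ring break: C8-C3 and O2-C9. These two bonds lie on opposite edges of the ring and share no atom. The other two ring bonds stay in place as connections between the same atoms: C3-O2 rises to a double bond, and C8-C9 rises to a double bond. No bond forms between atoms that are unbonded in the reactant. The methyl group, the phenyl ring and the cyano group appear on the list of changing bonds nowhere. Two molecules leave the ring. One is the aryl methyl ketone `C[C:3](=[O:2])c1cccc(C#N)c1`, whose C3 now bears a double bond to O2 and is no longer a stereocentre. The other is `[CH2:8]=[C:9]=O`, whose new double bond joins the methylene carbon C8 to C9, and C9 keeps its carbonyl oxygen.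

In this class one molecule passes through the saddle point; level, geometries and harmonic frequencies: B3LYP-D3(BJ)/def2-SVP, gas phase; both barriers count from the reactant at its lowest located minimum. Added here is the change in zero-point energy, the energy that a molecule's vibrations keep even at absolute zero. The barrier goes from 47.8 kcal/mol in electronic energy to 44.9 kcal/mol with zero-point energy: by -2.9 kcal/mol. Four in five of 166 counted reactions of the class show a correction from -3.5 kcal/mol to -2.6 kcal/mol, median -3.0 kcal/mol. For a further reaction of the class: its electronic barrier less 3.0 kcal/mol, margin 0.5 kcal/mol: enough in at least four of five counted reactions. Here: 47.8 kcal/mol less 3.0 kcal/mol leaves 44.8 kcal/mol, against 44.9 kcal/mol computed: 0.1 kcal/mol apart, inside the margin.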